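We begin with what the forecaster could see: the structures, the bonds that change and the question asked, and no number from the calculation. We write the reaction on the board: `c1c(c(c(cc1)Cl)[C@H]1N(c2cc[c:9]([cH:4][c:6]2CN1C)O)C)Cl.[CH3:8]>>[C:6]12=C(C=C[C:9]([C@H:4]2[CH3:8])O)N(C)[C@@H](N(C1)C)c1c(Cl)cccc1Cl`. As drawn, the step is an attack of a small carbon radical at a ring carbon of a six-membered aromatic ring.

Let us read the drawing. C4 is a ring carbon bearing a hydrogen, bonded to C6 and to C9, and C9 carries the hydroxyl group. The new bond is C4-C8, between that ring carbon and the carbon of the methyl radical. In the product, C4 carries the methyl group and C4-C9 and C6-C4 are drawn as single bonds.

The forecaster reasoned that the strong new bond should offset much of what the ring gives up. It thought the methyl radical nearly neutral in polarity, with electronic effects that should be mild. The forecaster expected the hydroxyl group on C9 to stabilize the developing radical through its oxygen lone pair. The alkyl substituent on C6 should give a small further benefit. The forecaster judged that the ring nitrogen would offer little direct stabilization. Together these factors should lower the barrier slightly compared with benzene. The forecaster assumed that the substituents flanking C4 would cost little, with the radical coming in from above the ring. The distant dichlorophenyl group should have little influence. The forecaster reasoned that a clearly exothermic addition should have an early transition state, with the forming bond long.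

Now we turn to the calculation. Barriers count from the separated molecules, in gas-phase electronic energy. A neural network potential named OrbMol v2 yielded both energies and geometries.

How high is the climb? We write down a barrier of 7.0 kcal/mol. The blind guess of 7.5 kcal/mol for the barrier ended up 0.5 kcal/mol too high. The path started from one starting conformer.

For the two sides of the reaction, the board gets a reaction energy of -18.5 kcal/mol between the isolated, relaxed molecules of both sides.

Now we look at the ring bonds around C4. The computation yields C4-C9 measuring 1.39 Å in the path's first minimum, C4-C9 at 1.41 Å at the saddle point and C4-C9 at 1.49 Å at the product end. On the other side of C4 we read C6-C4 at 1.38 Å at the start of the path, C6-C4 at 1.40 Å in the transition structure and C6-C4 at 1.50 Å at the product end of the path.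

That leaves the new bond, with C4-C8 measuring 1.55 Å at the product end and C4-C8 at 2.18 Å at the transition state. The guess of 2.28 Å for C4-C8 turned out 0.10 Å too long. The potential imitates ωB97M-V with def2-TZVPD. One shift fitted to DFT on steps of this kind raised the energy of the separated reactants by four tenths of a kcal/mol.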